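`O=[c:3]1[o:7][n:1][c:2](-[c:6]2ccc(Cl)nc2)[o:9]1`

A pyridine ring sits on C2, joined through its carbon C6, and a carbonyl oxygen sits on C3, outside the ring that holds both atoms. Para to C6 stands a carbon bearing chlorine, and that carbon is bonded to the pyridine nitrogen. N1 carries no group of its own: its two neighbours are C2 and O7. The step as drawn is `O=[c:3]1[o:7][n:1][c:2](-[c:6]2ccc(Cl)nc2)[o:9]1>>O=[C:3]=[O:7].Clc1cc[c:6]([N:1]=[C:2]=[O:9])cn1`. The step drawn here, read from left to right, is a loss of carbon dioxide from a dioxazolone to an isocyanate (the Lossen type). The starting heterocycle is a five-membered ring of two carbons, two oxygens and one nitrogen. In it, C3 lies between O7 and O9, and C2 lies between O9 and N1. The product side has two molecules. One is carbon dioxide, `O=[C:3]=[O:7]`, made up of C3, O7 and the carbonyl oxygen. The other is the isocyanate `[O:9]=[C:2]=[N:1][c:6]1ccc(Cl)nc1`, a chloropyridine with the chain of N1, C2 and O9 on C6. The ring opens where N1-O7 breaks and where C3-O9 breaks. C6-C2 breaks and C6-N1 forms, and C6 passes from C2 to N1. C2-O9 rises to a double bond. O7-C3 rises to a double bond as well.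

Reaction energies are differences between the separate, relaxed molecules of the two sides; the geometries come from B3LYP-D3(BJ)/def2-SVP and stay the same at both levels; all energies are electronic energies in the gas phase. At B3LYP-D3(BJ)/def2-SVP this step's reaction energy is -41.9 kcal/mol; at B3LYP-D3(BJ)/def2-TZVP it is -45.6 kcal/mol, a shift of -3.7 kcal/mol. For this class (256 counted steps), the median shift is -3.9 kcal/mol and eight of ten fall between -4.5 kcal/mol and -3.5 kcal/mol; this step, one of those counted, lies inside that span. With a further step of this class in hand, the class's rule gives its reaction energy at B3LYP-D3(BJ)/def2-TZVP as the one at B3LYP-D3(BJ)/def2-SVP less 3.9 kcal/mol, with a margin of 0.6 kcal/mol, as far as that span reaches from the median; that margin is on the change of level alone. On this step: -41.9 kcal/mol less 3.9 kcal/mol gives -45.8 kcal/mol, where B3LYP-D3(BJ)/def2-TZVP gives -45.6 kcal/mol, a gap of 0.2 kcal/mol, inside the margin.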